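`CC(=O)[C:2]#[N+:4][O-:1].O=C[CH:7]=[CH2:5]`

Start with the bonds, and let the atom labels guide you. C2-C5 forms and O1-C7 forms; those are the two new bonds. C2-N4 drops to a double bond, and C5-C7 drops to a single bond. Now look at the two molecules. One is `CC(=O)[C:2]#[N+:4][O-:1]`: an acetyl group sits on C2, C2 is triply bonded to N4, and N4 carries the formal positive charge while O1 carries the negative one. The other is `O=C[CH:7]=[CH2:5]`: C5 is the methylene end of the alkene, and C7 bears the aldehyde group. What do you get when both new bonds are made? You get `CC(=O)[C:2]1=[N:4][O:1][C@@H:7](C=O)[CH2:5]1`, where C7 is bonded to O1 and still holds its aldehyde group, and C5 links C7 to C2.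

What does the saddle point look like? The reacting atoms O1, N4, C2, C5 and C7 form a ring of five atoms there. That saddle point and the minima on both sides were optimised at B3LYP-D3(BJ)/def2-SVP, and the other two levels are single points on those geometries.

Here are the questions for today. How high is the barrier of this step? And how does that number differ when you ask another level about the same structures?

You need a convention before any energy: what follows is electronic energy at B3LYP-D3(BJ)/def2-SVP in the gas phase wherever nothing else is named, with each barrier counted from the separated molecules.

Take the shifts to begin with, one basis set after the other. For the level with the Pople-type basis set, in electronic energy in the gas phase, the change from B3LYP-D3(BJ)/def2-SVP to ωB97X-D/6-311+G(d,p)//B3LYP-D3(BJ)/def2-SVP raises the barrier, counted from the separated molecules, by 5.7 kcal/mol. For the level with the triple-zeta basis set, in electronic energy in the gas phase, the change from B3LYP-D3(BJ)/def2-SVP to ωB97X-D/def2-TZVP//B3LYP-D3(BJ)/def2-SVP raises the barrier, counted from the separated molecules, by 7.2 kcal/mol.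

Now the barriers themselves, in the same order of levels. What stands at the geometry's own level? There the cycloaddition has a 5.5 kcal/mol barrier in electronic energy above the separated molecules at B3LYP-D3(BJ)/def2-SVP in the gas phase. The second level assigns the step an 11.2 kcal/mol barrier in electronic energy above the separated molecules at ωB97X-D/6-311+G(d,p)//B3LYP-D3(BJ)/def2-SVP in the gas phase. The third level yields a 12.6 kcal/mol barrier in electronic energy above the separated molecules at ωB97X-D/def2-TZVP//B3LYP-D3(BJ)/def2-SVP in the gas phase.

And what of the energy of the whole step, from the two molecules to the ring product? At the geometry's own level the calculation finds a reaction energy of -43.5 kcal/mol in electronic energy between the separate, relaxed molecules of the two sides at B3LYP-D3(BJ)/def2-SVP in the gas phase. Next in the order comes a reaction energy of -47.4 kcal/mol in electronic energy between the separate, relaxed molecules of the two sides at ωB97X-D/6-311+G(d,p)//B3LYP-D3(BJ)/def2-SVP in the gas phase. The remaining single point returns a reaction energy of -45.9 kcal/mol in electronic energy between the separate, relaxed molecules of the two sides at ωB97X-D/def2-TZVP//B3LYP-D3(BJ)/def2-SVP in the gas phase.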